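`C=C/[CH:5]=[CH:9]\[CH:3]=[CH:6]/[CH2:2]N(C)C(C)=O>>C=C[CH2:5]/[CH:9]=[CH:3]\[CH:6]=[CH:2]\N(C)C(C)=O`

`C=C/[CH:5]=[CH:9]\[CH:3]=[CH:6]/[CH2:2]C1CCC1>>C=C[CH2:5]/[CH:9]=[CH:3]\[CH:6]=[CH:2]\C1CCC1`

Taken from left to right as drawn, each of the two reactions is a [1,5]-sigmatropic hydrogen shift.

The acetyl(methyl)amino member and the cyclobutyl member share one skeleton: the left-hand side of each is an open chain of seven carbon atoms with three carbon-carbon double bonds, a vinyl end on C5 and the saturated carbon C2, bearing H2, at the other terminus. The right-hand side of each is an isomer of the left-hand side in which C5 is the saturated carbon, with the former H2 on it, and C2 belongs to a double bond. The same bonds change in both reactions: H2-C5 forms, H2-C2 breaks, C2-C6 rises to a double bond, C3-C9 rises to a double bond, C6-C3 drops to a single bond and C9-C5 drops to a single bond. The one group that is changed stands on C2. In the acetyl(methyl)amino member it is a nitrogen bearing a methyl group and an acetyl group, bonded to C2 through that nitrogen; in the cyclobutyl member it is a saturated ring, bonded to C2 through a ring carbon. That ring has four carbon atoms. On the left-hand side the group shares C2 with H2 and a second hydrogen; on the right-hand side it shares C2 with one hydrogen. On both sides it stands directly on an atom whose bonds change, and C5 lies four bonds from C2 along the chain.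

Both reaction energies are defined alike: the difference between the reactant and the product, each at its lowest located minimum, with the left-hand side subtracted; lower means more negative or less positive, and a lower member is named only where the two differ by more than 1.0 kcal/mol; at neither level is a structure relaxed again: reactants and products stand as optimised at B3LYP-D3(BJ)/def2-SVP; the reaction energies compared are electronic ones, for the gas phase.

At B3LYP-D3(BJ)/def2-SVP the reaction energy of the acetyl(methyl)amino member is -1.2 kcal/mol and that of the cyclobutyl member 4.9 kcal/mol: a difference of 6.1 kcal/mol, and the acetyl(methyl)amino member lies lower.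

Taken at B3LYP-D3(BJ)/def2-TZVP, the reaction energy is -1.7 kcal/mol in the acetyl(methyl)amino member's case and 4.1 kcal/mol in the cyclobutyl member's: the acetyl(methyl)amino member is lower in reaction energy by 5.8 kcal/mol.

The difference, the cyclobutyl member's reaction energy less the acetyl(methyl)amino member's, is what a formal exchange would cost or give: the cyclobutyl member's reaction forwards together with the acetyl(methyl)amino member's backwards.

The step from B3LYP-D3(BJ)/def2-SVP to B3LYP-D3(BJ)/def2-TZVP changes the reaction energy of the acetyl(methyl)amino member by -0.5 kcal/mol and that of the cyclobutyl member by -0.8 kcal/mol; the difference reads +6.1 kcal/mol at B3LYP-D3(BJ)/def2-SVP and +5.8 kcal/mol at B3LYP-D3(BJ)/def2-TZVP and so changes by 0.3 kcal/mol.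

In this class, where 243 pairs of 139 reactions are counted, 0.3 kcal/mol is the median size of a difference's change, 0.4 kcal/mol that of a reaction energy's shift; in eight pairs out of ten the change is 0.6 kcal/mol or less; for the 143 pairs that can be ranked at B3LYP-D3(BJ)/def2-SVP, the ranking at B3LYP-D3(BJ)/def2-TZVP is the same in 124, reversed in none and too close to call in 19; the pairs counted for the class include this pair.

Given a further pair from this class, the difference at B3LYP-D3(BJ)/def2-TZVP can be put equal to the one at B3LYP-D3(BJ)/def2-SVP, a rule that is off by 0.6 kcal/mol or less eight times out of ten; the ranking is kept in 124 of 143 ranked pairs; for a single reaction energy the median shift is 0.4 kcal/mol: above a difference's 0.3 kcal/mol, yet under twice that; agreement between the two settings is counted; the accuracy of either level is a separate matter.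

This pair's own difference changes by 0.3 kcal/mol between the two settings, within the rule's 0.6 kcal/mol; the acetyl(methyl)amino member stays the lower member, at B3LYP-D3(BJ)/def2-SVP and at B3LYP-D3(BJ)/def2-TZVP.

How often such an estimate holds was counted on some computed cases of the class; for further cases it may hold less often.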